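On seeing `CC[N+:5](=[CH2:6])[O-:8].N#C/[CH:2]=[CH:9]/C#N>>CC[N:5]1[CH2:6][C@H:2](C#N)[C@@H:9](C#N)[O:8]1`, the first thought is that five atoms must close into a ring. As drawn, from left to right, this step is a 1,3-dipolar cycloaddition of a nitrone to an alkene. Partner A is `[CH2:6]=[N+:5]([O-:8])CC`, which bears N5, C6 and O8, and partner B is `N#C/[CH:2]=[CH:9]/C#N`, which bears C2 and C9. Two bonds form: C6-C2 and O8-C9. The ethyl group stays on N5, and C2 and C9 each keep their cyano group.

The forecaster reasoned that O8 would be the nucleophilic end of the dipole and C6 the more electrophilic end. It thought that the two alkene carbons would be equally electron-poor, with a cyano group on each. That picture alone would favour the carbon-oxygen bond. The forecaster argued that C6 would still be the easiest atom of the dipole to reach, as a bare methylene end. It reasoned that a carbon-carbon bond should also be the stronger and more covalent interaction. The forecaster concluded that the carbon-carbon distance would be the shorter of the two at the transition state, and it expected the carbon-oxygen distance to be somewhat longer. The forecaster judged that both forming bonds would still be long against their final values, and it concluded that the transition state should lie early on the path. The forecaster thought that the two cyano groups should narrow the gap between the filled frontier orbital of the nitrone and the empty one of the alkene. It expected the addition to be comparatively easy for that reason. It also expected a cost for organizing two partners into one cyclic transition state. The forecaster inferred a figure for the barrier from those two considerations.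

Now to the calculation, and to the saddle point itself. The computed structure is a true saddle point with a single imaginary frequency of 392i cm-1, and the path has a single stage.

How far apart are the reacting atoms there? On the carbon side, the optimised structure has C6-C2 measuring 2.07 Å at the transition state; the forecast of 2.15 Å for C6-C2 proved 0.08 Å too long, which counts as a hit. At the oxygen end, the same structure shows O8-C9 measuring 2.03 Å. The forecast of 2.35 Å for O8-C9 proved 0.32 Å too long. The finished ring has C6-C2 measuring 1.56 Å at the product end of the path and O8-C9 measuring 1.44 Å. The motion across the saddle point is shared out as well: C6-C2 makes up 71% of the stretching of the two forming bonds in the imaginary mode, and O8-C9 makes up 29% of the stretching of the two forming bonds in the imaginary mode.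

Distances are one measure of how far the reaction has come, and bonding is another. For that second measure, bond orders are Wiberg bond orders in the IAO basis and charges are IAO charges, at B3LYP-D3(BJ)/def2-SVP. The bond order of C6-C2 at the transition state, 0.45, and that of O8-C9, 0.41, are about the same. Counted along the path, C6-C2 stands at 46% of its change in bond order at the transition state, and O8-C9 stands at 40% of its change in bond order. The two forming bonds have made 43% of their change in bond order on average. Within the partners themselves, the saddle point has a C6-N5 bond order of 1.34, a C2-C9 bond order of 1.32 and an N5-O8 bond order of 1.23. The blind forecast that the transition state would be early does not hold: this is a central transition state.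

What happens to the charge on the way there? In the calculation, partner A has given up 0.16 e of charge at the transition state, and partner B has taken up 0.16 e of charge at the transition state. On the oxygen of partner A, the computed values are a charge of -0.50 e on O8 at the reactant end of the path and a charge of -0.38 e on O8 at the transition state. Its carbon end shows a charge of -0.25 e on C6 at the reactant end of the path and a charge of -0.16 e on C6 at the transition state.

Energies come next, and unless something else is named, barriers are counted from the complex of the two partners and given in free energy (low modes after Grimme, 1 atm), in the gas phase, at ωB97X-D/def2-TZVP//B3LYP-D3(BJ)/def2-SVP. Each partner has to change shape to reach the saddle point. The electronic distortion energy of partner B at B3LYP-D3(BJ)/def2-SVP in the gas phase, 12.3 kcal/mol, is smaller than that of partner A, 17.9 kcal/mol. The calculation also has an electronic interaction energy of -29.7 kcal/mol between the two distorted partners at the transition state at B3LYP-D3(BJ)/def2-SVP in the gas phase.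

Where does the path end? The ring closes with a reaction energy that comes to -15.6 kcal/mol between the minima at the two ends of the path, in free energy (low modes after Grimme, 1 atm) at ωB97X-D/def2-TZVP//B3LYP-D3(BJ)/def2-SVP in the gas phase.

That leaves the height of the climb. Level after level on the same structures (the saddle point and the minima on both sides, from B3LYP-D3(BJ)/def2-SVP), the barrier in free energy (low modes after Grimme, 1 atm) above the complex of the two partners in the gas phase reads 12.5 kcal/mol at B3LYP-D3(BJ)/def2-SVP, 13.7 kcal/mol at M06-2X/6-311+G(d,p), 14.4 kcal/mol at ωB97X-D/6-311+G(d,p), 12.4 kcal/mol at ωB97X-D/def2-SVP and 15.3 kcal/mol at ωB97X-D/def2-TZVP. The blind forecast of 14.0 kcal/mol for the barrier in free energy (low modes after Grimme, 1 atm) above the complex of the two partners at ωB97X-D/def2-TZVP//B3LYP-D3(BJ)/def2-SVP in the gas phase proved 1.3 kcal/mol too low, which counts as a hit.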